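The forecaster could see the drawn structures, the bonds that change, the shape of the transition state and the setting of the calculation, but no energy, no length and no bond order. The reactant `C[C:7](=[CH2:6])[O:3][CH2:1]/[CH:8]=[CH:5]/C(=O)C(F)(F)F` is an ether in which O3 links two unsaturated pieces. On one side O3 is bonded to C7, which carries a methyl group and a double bond to the methylene end C6. On the other side O3 is bonded to C1, and C1 is joined to C8, which is doubly bonded to C5; C5 bears the trifluoroacetyl group. In the product `C[C:7]([CH2:6][C@@H:5](C(=O)C(F)(F)F)[CH:8]=[CH2:1])=[O:3]` the bond C6-C5 forms and the bond O3-C1 breaks. C7-O3 rises to a double bond, as does C1-C8. C6-C7 drops to a single bond, and so does C8-C5. The reacting atoms form a ring of six atoms at the transition state, given as a boat, with the carbonyl of the trifluoroacetyl group s-cis to the reacting double bond C8-C5.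

The forecaster reasoned that the methyl group on C7 would ease the breaking of the carbon-oxygen bond and take something off the barrier. It reasoned that the boat would cost extra energy over a chair, and that the s-cis placement of the trifluoroacetyl group would add a further cost. The barrier was expected to be that of a chair with these two penalties on top. The forecaster thought that the trifluoroacetyl group on C5 would stabilise negative charge gathering on the allyl part. The forming carbon-carbon bond was therefore expected to be long, with the breaking carbon-oxygen bond expected to be already stretched. The forecaster judged that the total change in bond order would stand about midway at the transition state.

The geometry comes before the energy. The optimised saddle point has a single imaginary frequency of 381i cm-1, and it shows C6-C5 measuring 2.45 Å at the transition state. On this distance, the forecast of 2.30 Å for C6-C5 is 0.15 Å shorter than the calculated value and counts as a hit. The ether bond starts with O3-C1 measuring 1.41 Å at the reactant end of the path, and the saddle point has O3-C1 measuring 1.96 Å at the transition state. The forecast of 1.95 Å for O3-C1 is 0.01 Å shorter than the calculated value and counts as a hit.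

How far have the two bonds come? For this question, by bond order is meant the Wiberg bond order in the IAO basis, by charge the IAO charge, at B3LYP-D3(BJ)/def2-SVP. In the calculation O3-C1 has made 59% of its change in bond order at the transition state, while C6-C5 has made 26% of its change in bond order. Over both bonds, the two forming and breaking bonds have made 42% of their change in bond order on average. As for the position of the saddle point along the path, the blind forecast that the transition state would be central holds: this is a central transition state.

The height of the saddle point remains. By convention, energies are given in electronic energy at ωB97X-D/def2-SVP//B3LYP-D3(BJ)/def2-SVP in the gas phase, unless something else is named, and a barrier is counted from the reactant at its lowest located minimum. The calculation gives a barrier in electronic energy above the reactant at its lowest located minimum at ωB97X-D/def2-SVP//B3LYP-D3(BJ)/def2-SVP in the gas phase that comes to 38.0 kcal/mol. Set against this value, the blind forecast of 32.5 kcal/mol for the barrier in electronic energy above the reactant at its lowest located minimum at ωB97X-D/def2-SVP//B3LYP-D3(BJ)/def2-SVP in the gas phase lies 5.5 kcal/mol under the calculated value.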